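What can anyone know about this step before a calculation? The forecaster saw the two structures, the bonds that change, the level, the medium and the question asked, and every number stayed hidden. Drawn with its labels, the step runs `Br[C:2]([CH:5]=[CH2:6])=[CH2:9].C/[N:3]=[CH:4]/c1cccc([N+](=O)[O-])c1>>C[N:3]1[CH2:9][C:2](Br)=[CH:5][CH2:6][C@H:4]1c1cccc([N+](=O)[O-])c1`. As drawn, from left to right, this step is a hetero-Diels-Alder reaction of a diene with a heterodienophile. Partner A is `[CH2:6]=[CH:5][C:2](=[CH2:9])Br`, which bears C2, C5, C6 and C9, and partner B is `C/[N:3]=[CH:4]/c1cccc([N+](=O)[O-])c1`, which bears N3 and C4.

The drawing settles some things. C2 carries the bromine, C4 carries the ring with the nitro group, and N3 carries a methyl group. A six-membered ring closes from N3, C9, C2, C5, C6 and C4. C6-C4 and C9-N3 are the new bonds. C5-C2 rises to a double bond, C6-C5 drops to a single bond, C2-C9 drops to a single bond and C4-N3 drops to a single bond. What the drawing leaves open is how far each bond has come at the top of the path, and what the climb costs.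

The forecaster reasoned that the nitro group would make C4 the electrophilic site. It reasoned, probably mistakenly, that C6 would be the more nucleophilic end of the diene because it lies remote from the bromine; in the usual picture, π donation from the bromine makes C9 that end. It judged that the bromine would disfavour positive character at C9. So C6-C4 was expected to be the shorter of the two forming bonds at the transition state, and C9-N3 was expected to trail it. The forecaster concluded that one developed bond and one lagging bond would put the transition state in the middle of the path. On the height of the climb, it reasoned that the imine would be sluggish without acid and that the diene would be only mildly activated. It expected the nitro group to help the imine somewhat. It thought the cost of bringing two molecules together would weigh on the free energy as well. From these points the forecaster inferred a figure for the barrier.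

Now to the calculation, one question at a time. Where do the atoms of the carbon-carbon bond stand at the saddle point? The optimised structure holds C6-C4 at 2.50 Å at the transition state. The forecast of 2.15 Å for C6-C4 proved 0.35 Å too short. And the atoms of the carbon-nitrogen bond that forms? The same structure holds C9-N3 at 1.87 Å. The forecast of 2.50 Å for C9-N3 proved 0.63 Å too long. For scale, the calculation has C6-C4 at 1.54 Å at the product end of the path and C9-N3 at 1.46 Å.

A length alone leaves a question open: how much bond is actually there? A measure of bonding has to be named. The bond orders are of Wiberg's kind, in the IAO basis and the charges are IAO charges, at B3LYP-D3(BJ)/def2-SVP. For the two new bonds the calculation finds a bond order of 0.24 for C6-C4 at the transition state and a bond order of 0.55 for C9-N3. The old framework of partner A shows a bond order of 1.36 for C5-C2, a bond order of 1.55 for C6-C5 and a bond order of 1.35 for C2-C9. On partner B stands a bond order of 1.49 for C4-N3. How much of the whole change does that make for the new bonds? C6-C4 has made 24% of its change in bond order, and C9-N3 has made 55% of its change in bond order. The two forming bonds have made 39% of their change in bond order on average. The blind forecast that the transition state would be central does not hold: the transition state is early. As to the course of the change, along the path the bonds change in one stage.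

Has charge crossed between the partners at that point? Partner A has taken up 0.03 e of charge at the transition state, and partner B has given up 0.03 e of charge at the transition state. Which pairing of frontier orbitals lies closer? The gap from the HOMO of partner A to the LUMO of partner B at B3LYP-D3(BJ)/def2-SVP, 4.1 eV, is smaller than the gap from the HOMO of partner B to the LUMO of partner A at B3LYP-D3(BJ)/def2-SVP, 6.0 eV.

What remains is the cost, and a cost needs a stated convention. The level is ωB97M-V/def2-TZVP//B3LYP-D3(BJ)/def2-SVP in the gas phase, the energies are given in free energy (harmonic, 1 M) and a barrier is counted from the separated molecules, unless something else is named. The transition state computed for this step is the endo one; the exo one lies lower in energy. The electronic account has three terms. The 24.9 kcal/mol of electronic energy to distort partner A, the 6.7 kcal/mol of electronic energy to distort partner B and the electronic interaction energy of -13.7 kcal/mol between them add up to the barrier of 17.9 kcal/mol in electronic energy above the separated molecules at B3LYP-D3(BJ)/def2-SVP in the gas phase. What separates the two ends of the step? Between them lies a reaction energy of -14.8 kcal/mol in free energy (harmonic, 1 M) between the separate, relaxed molecules of the two sides at ωB97M-V/def2-TZVP//B3LYP-D3(BJ)/def2-SVP in the gas phase. How high, then, is the climb in free energy? The calculation arrives at a 38.4 kcal/mol barrier in free energy (harmonic, 1 M) above the separated molecules at ωB97M-V/def2-TZVP//B3LYP-D3(BJ)/def2-SVP in the gas phase. The blind forecast of 33.0 kcal/mol for the barrier in free energy (harmonic, 1 M) above the separated molecules at ωB97M-V/def2-TZVP//B3LYP-D3(BJ)/def2-SVP in the gas phase proved 5.4 kcal/mol too low.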